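`CC[S@@:6](=O)[O:4][CH2:3][C:5]#[C:1]c1ccoc1`

In the propargyl sulfinate, the sulfur atom S6 carries an ethyl group and a doubly bonded oxygen, and its remaining single bond runs to O4. O4 sits on the methylene carbon C3, C3 is joined to the alkyne carbon C5, and the other alkyne carbon, C1, bears a furan ring. The step as drawn is `CC[S@@:6](=O)[O:4][CH2:3][C:5]#[C:1]c1ccoc1>>CC[S:6](=O)(=[O:4])[C:1](c1ccoc1)=[C:5]=[CH2:3]`. As drawn, from left to right, this step is a [2,3] rearrangement of a propargyl sulfinate to an allenyl sulfone. Comparing the two sides, C1-S6 forms and C3-O4 breaks. O4-S6 rises to a double bond, C5-C3 rises to a double bond, and C1, C5 and C3 end up as an allene chain with sulfur and the furan ring on C1. At the transition state, the reacting atoms form a ring of five atoms. How high does this saddle point lie, and how far does that height move with the kind of energy, the level and the medium?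

Any height needs a convention: unless something else is named, an energy here is an electronic energy at ωB97M-V/def2-TZVP on geometries from B3LYP-D3(BJ)/def2-SVP in the gas phase and a barrier is counted from the reactant at its lowest located minimum. For this step the calculation finds a barrier of 34.7 kcal/mol above the reactant at its lowest located minimum, in electronic energy at ωB97M-V/def2-TZVP//B3LYP-D3(BJ)/def2-SVP in the gas phase. The zero-point correction yields a barrier of 33.0 kcal/mol above the reactant at its lowest located minimum, in electronic energy with zero-point energy at ωB97M-V/def2-TZVP//B3LYP-D3(BJ)/def2-SVP in the gas phase. The next kind of energy brings a barrier of 32.8 kcal/mol above the reactant at its lowest located minimum, in enthalpy at ωB97M-V/def2-TZVP//B3LYP-D3(BJ)/def2-SVP in the gas phase. Thermal and entropic terms then yield a barrier of 34.1 kcal/mol above the reactant at its lowest located minimum, in free energy (harmonic, 1 atm) at ωB97M-V/def2-TZVP//B3LYP-D3(BJ)/def2-SVP in the gas phase. A different treatment of the low modes gives a barrier of 33.5 kcal/mol above the reactant at its lowest located minimum, in free energy (low modes after Grimme, 1 atm) at ωB97M-V/def2-TZVP//B3LYP-D3(BJ)/def2-SVP in the gas phase. The standard state of a free energy for dissolved species is the reference concentration to which each species is referred, in place of a reference pressure. On that molar scale the step shows a barrier of 34.1 kcal/mol above the reactant at its lowest located minimum, in free energy (harmonic, 1 M) at ωB97M-V/def2-TZVP//B3LYP-D3(BJ)/def2-SVP in the gas phase. The low-mode treatment on the same scale gives a barrier of 33.5 kcal/mol above the reactant at its lowest located minimum, in free energy (low modes after Grimme, 1 M) at ωB97M-V/def2-TZVP//B3LYP-D3(BJ)/def2-SVP in the gas phase.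

The same geometries can also be taken through other levels. The barrier in electronic energy above the reactant at its lowest located minimum in the gas phase, always with the saddle point and the minima on both sides as optimised at B3LYP-D3(BJ)/def2-SVP, comes to 35.1 kcal/mol at B3LYP-D3(BJ)/def2-SVP, 29.1 kcal/mol at B3LYP-D3(BJ)/def2-TZVP, 29.5 kcal/mol at PBE0-D3(BJ)/def2-TZVP and 34.7 kcal/mol at ωB97M-V/def2-TZVP. Against the level of the geometries, going from B3LYP-D3(BJ)/def2-SVP to B3LYP-D3(BJ)/def2-TZVP//B3LYP-D3(BJ)/def2-SVP, in electronic energy in the gas phase, lowers the barrier, counted from the reactant at its lowest located minimum, by 6.0 kcal/mol. In the same comparison, going from B3LYP-D3(BJ)/def2-SVP to PBE0-D3(BJ)/def2-TZVP//B3LYP-D3(BJ)/def2-SVP, in electronic energy in the gas phase, lowers the barrier, counted from the reactant at its lowest located minimum, by 5.6 kcal/mol.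

Two continuum treatments of each of two solvents close the comparison. At B3LYP-D3(BJ)/def2-SVP, in electronic energy, a conductor-like polarizable continuum model of acetonitrile in place of the gas phase lowers the barrier, counted from the reactant at its lowest located minimum, by 1.2 kcal/mol. At B3LYP-D3(BJ)/def2-SVP, in electronic energy, the SMD (solvation model based on density) continuum model of acetonitrile in place of the gas phase moves the barrier, counted from the reactant at its lowest located minimum, by 0.8 kcal/mol: the two values count as about the same. At B3LYP-D3(BJ)/def2-SVP, in electronic energy, a conductor-like polarizable continuum model of toluene in place of the gas phase moves the barrier, counted from the reactant at its lowest located minimum, by 0.6 kcal/mol: the two values count as about the same. At B3LYP-D3(BJ)/def2-SVP, in electronic energy, the SMD (solvation model based on density) continuum model of toluene in place of the gas phase moves the barrier, counted from the reactant at its lowest located minimum, by 0.1 kcal/mol: the two values count as about the same.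

The path closes with a reaction energy that comes to -0.4 kcal/mol between the minima at the two ends of the path, in electronic energy at B3LYP-D3(BJ)/def2-SVP in the gas phase. The allenyl sulfone comes with a reaction energy that comes to -13.6 kcal/mol between the minima at the two ends of the path, in electronic energy at ωB97M-V/def2-TZVP//B3LYP-D3(BJ)/def2-SVP in the gas phase.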